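In `C/[N:2]=[CH:6]/[CH:8]=[CH:7]\[O:1][C:5](=O)c1cccc([N+](=O)[O-])c1>>C[N:2](/[CH:6]=[CH:8]\[CH:7]=[O:1])[C:5](=O)c1cccc([N+](=O)[O-])c1`, the bond N2-C5 has to be made and the bond O1-C5 has to be broken. The step drawn here, read from left to right, is a 1,5-shift of an acyl group from oxygen to nitrogen. The reactant `C/[N:2]=[CH:6]/[CH:8]=[CH:7]\[O:1][C:5](=O)c1cccc([N+](=O)[O-])c1` holds an open chain of five reacting atoms, N2, C6, C8, C7 and O1, with the acyl carbon C5 attached to the oxygen end. At one end of the chain stands N2, which carries a methyl group and a double bond to C6. C6 bears one hydrogen and is joined to C8 by a single bond. C8 and C7 each bear one hydrogen and are linked by a double bond. C7 carries O1 by a single bond. O1 is the single-bonded oxygen of an ester: it links C7 to C5, and C5 bears a carbonyl oxygen and a benzene ring. That ring holds a nitro group meta to C5, and none of its bonds is among those that change. C5 keeps its carbonyl oxygen and its ring on both sides of the reaction. Along the chain, C6-C8 rises to a double bond, C7-O1 rises to a double bond, N2-C6 drops to a single bond and C8-C7 drops to a single bond. In the product `C[N:2](/[CH:6]=[CH:8]\[CH:7]=[O:1])[C:5](=O)c1cccc([N+](=O)[O-])c1`, N2 is a tertiary amide nitrogen bearing the methyl group, C5 and C6, and C7 is now an aldehyde carbon bearing O1 as its carbonyl oxygen. Both barriers are electronic energies in the gas phase, counted from the reactant at its lowest located minimum, on geometries from B3LYP-D3(BJ)/def2-SVP. This step's barrier reads 12.6 kcal/mol at M06-2X/def2-TZVP and 11.8 kcal/mol at ωB97M-V/def2-TZVP, a move by -0.8 kcal/mol. The 64 steps of its class computed alike show -0.8 kcal/mol in the median for that change, eight of ten between -1.8 kcal/mol and -0.5 kcal/mol: this step lies inside that span. For a next step of this class computed alike: add the class's median to the barrier at M06-2X/def2-TZVP and allow for 1.0 kcal/mol: so near the sum came to the barrier at ωB97M-V/def2-TZVP in eight of ten or more of these steps. For this step too the sum came within the allowance: 11.8 kcal/mol, 0.0 kcal/mol from its barrier at ωB97M-V/def2-TZVP.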